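In `C[N+:8](=[CH2:2])[CH-:9]/[CH:10]=[C:5](/c1cccc([N+](=O)[O-])c1)[CH3:4]>>C[N:8]([CH3:2])/[CH:9]=[CH:10]\[C:5](c1cccc([N+](=O)[O-])c1)=[CH2:4]` I have to break H4-C4 and form H4-C2. One hydrogen moves. H4 starts on the methyl carbon C4 and ends on the methylene carbon C2. I read the rest of the drawing. N8-C2 drops to a single bond. C5-C10 drops to a single bond. C4-C5 rises to a double bond, and C10-C9 rises to a double bond. The formal charges on N8 and C9 are gone at the product end.

Now the change. The group on C5 is 3-nitrophenyl in this member. In the other member it is cyano: `[CH2:2]=[N+:8](C)[CH-:9]/[CH:10]=[C:5](\[CH3:4])C#N`. Everything else stays. I place the group. C5 is neither of the two atoms that trade H4. It is bonded to C4, the atom that gives H4 up. C2 lies at the other end of the chain, past C10, C9 and N8.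

What does swapping the group do to the barrier? Does it touch H4-C4, right next to the group? Does it reach H4-C2? Where does the step end? I hold those open and take them in turn.

The barrier comes now. Unless something else is named, an energy here is an electronic energy at ωB97M-V/def2-TZVP on geometries from B3LYP-D3(BJ)/def2-SVP in the gas phase and a barrier is counted from the minimum at the reactant end of the path. For the swap of the group, going from the 3-nitrophenyl member to the cyano member raises the barrier in electronic energy above the minimum at the reactant end of the path at ωB97M-V/def2-TZVP//B3LYP-D3(BJ)/def2-SVP in the gas phase by 1.5 kcal/mol, from 5.1 kcal/mol to 6.6 kcal/mol.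

I turn to the saddle point of each member. Charges are IAO charges and bond orders are Wiberg bond orders in the IAO basis, at B3LYP-D3(BJ)/def2-SVP. I begin with H4-C4, the bond beside the group, and set it against H4-C2. Is one of them further along? At the transition state of the 3-nitrophenyl member, H4-C4 and H4-C2 are about equally far along. Now I ask it of the cyano member. H4-C4 and H4-C2 are about equally far along at the transition state of the cyano member.

Where on the path do the two saddle points stand? The transition state is early in both members. Next I set the members side by side, bond by bond and atom by atom. The two members are about the same in the share of its change in bond order that H4-C2 has made, the share of its change in bond order that H4-C4 has made, the charge on H4, the charge on C4 and the charge on C2, all at the transition state.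

Where does the step end? I go to the minima at the product end. The reaction energy in electronic energy between the minima at the two ends of the path at ωB97M-V/def2-TZVP//B3LYP-D3(BJ)/def2-SVP in the gas phase for the 3-nitrophenyl member, -25.3 kcal/mol, is lower than that for the cyano member, -21.1 kcal/mol.

One more look at the barrier, this time from the method that made the geometries. I note a barrier for the 3-nitrophenyl member of 3.3 kcal/mol in electronic energy above the minimum at the reactant end of the path at B3LYP-D3(BJ)/def2-SVP in the gas phase. Beside it stands a barrier for the cyano member of 4.4 kcal/mol in electronic energy above the minimum at the reactant end of the path at B3LYP-D3(BJ)/def2-SVP in the gas phase.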